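I start from the drawing, `C[C:2](=[O:5])/[CH:8]=[CH:3]/Cl.c1coc([CH:4]=[CH2:9])c1>>C[C:2]1=[CH:8][C@H:3](Cl)[C@H:4](c2ccco2)[CH2:9][O:5]1`. C3 carries the chlorine atom. Its neighbour C8 links it to C2, and C2 bears the methyl group and the oxygen O5. On the other molecule, C4 carries the furan ring and C9 is a bare methylene end.

The step drawn here, read from left to right, is a hetero-Diels-Alder reaction of a heterodiene with an alkene.

Now the bonds. Two bonds form: C3-C4 and O5-C9. C2-O5 drops to a single bond. C3-C8 drops to a single bond. C8-C2 rises to a double bond. C4-C9 drops to a single bond. The new ring of the product holds six atoms: O5, C2, C8, C3, C4 and C9. The chlorine stays on C3 and the furan ring stays on C4.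

The saddle point and the minima on both sides were optimised at B3LYP-D3(BJ)/def2-SVP in the gas phase. At the saddle point the reacting atoms form a ring of six atoms, and the shape is endo. Every other level is a single point on those structures. I have three questions. How high is the saddle point at its own level? What does each other level give for it? How far does each of them stand from that own level?

Unless the sentence names something else, read every energy as electronic energy at B3LYP-D3(BJ)/def2-SVP in the gas phase and every barrier as measured from the separated molecules. I fix my base figure now: the climb to the saddle point comes out as a barrier of 18.0 kcal/mol at B3LYP-D3(BJ)/def2-SVP in the gas phase, in electronic energy, above the separated molecules.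

Next, one functional after another. I keep the basis set and take the first single point, which yields a barrier of 28.6 kcal/mol at B3LYP/def2-SVP//B3LYP-D3(BJ)/def2-SVP in the gas phase, in electronic energy, above the separated molecules. With the basis set still in place, the next functional brings a barrier of 22.9 kcal/mol at ωB97X-D/def2-SVP//B3LYP-D3(BJ)/def2-SVP in the gas phase, in electronic energy, above the separated molecules. I change the basis set as well for the last one, and that brings a barrier of 21.0 kcal/mol at M06-2X/6-31G(d)//B3LYP-D3(BJ)/def2-SVP in the gas phase, in electronic energy, above the separated molecules.

Now the two ends of the step, in the same order. I write down a reaction energy of -28.1 kcal/mol at B3LYP-D3(BJ)/def2-SVP in the gas phase, in electronic energy, between the separate, relaxed molecules of the two sides. Then I note a reaction energy of -19.5 kcal/mol at B3LYP/def2-SVP//B3LYP-D3(BJ)/def2-SVP in the gas phase, in electronic energy, between the separate, relaxed molecules of the two sides. Beside it goes a reaction energy of -33.4 kcal/mol at ωB97X-D/def2-SVP//B3LYP-D3(BJ)/def2-SVP in the gas phase, in electronic energy, between the separate, relaxed molecules of the two sides. The last entry is a reaction energy of -34.0 kcal/mol at M06-2X/6-31G(d)//B3LYP-D3(BJ)/def2-SVP in the gas phase, in electronic energy, between the separate, relaxed molecules of the two sides.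

That leaves my third question, taken level by level. Going from B3LYP-D3(BJ)/def2-SVP to B3LYP/def2-SVP//B3LYP-D3(BJ)/def2-SVP, in electronic energy in the gas phase, raises the barrier, counted from the separated molecules, by 10.6 kcal/mol. Next, going from B3LYP-D3(BJ)/def2-SVP to ωB97X-D/def2-SVP//B3LYP-D3(BJ)/def2-SVP, in electronic energy in the gas phase, raises the barrier, counted from the separated molecules, by 4.9 kcal/mol. Finally, going from B3LYP-D3(BJ)/def2-SVP to M06-2X/6-31G(d)//B3LYP-D3(BJ)/def2-SVP, in electronic energy in the gas phase, raises the barrier, counted from the separated molecules, by 3.0 kcal/mol.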